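We put the step on the board: `[H]/N=C\[NH:8][C:4](=O)[CH3:7]>>[CH4:7].[H]/N=C\[N:8]=[C:4]=O`.

The forecaster thought of a concerted four-center elimination of methane. Let us read the drawing with that in mind. C4 carries the methyl carbon C7, a doubly bonded oxygen and N8. N8 carries H8 and a carbon that is doubly bonded to a further nitrogen. On the right of the arrow, C7 holds the former H8 as methane, and C4 keeps its oxygen and has a double bond to N8. So C7-H8 forms, N8-H8 breaks, C7-C4 breaks and N8-C4 rises to a double bond. The atoms C4, N8, H8 and C7 make up the ring of four atoms at the transition state.

The forecaster pictured one motion in which H8 would migrate from nitrogen to the methyl carbon while C7-C4 would break. The forecaster reasoned that the hydrogen must pass between two partners that were not especially acidic or basic. It reasoned that the bond to the methyl group would be strong, with no stabilisation for a methyl fragment. The four-membered ring of changing bonds was thought to add to the cost. The forecaster mistakenly thought that the substituent on N8 should make the nitrogen lone pair somewhat more available for the new double bond to C4, but this imine group is a π acceptor that competes for the lone pair. On that mistaken premise, the forecaster judged that the substituent should lower the barrier relative to a bare amide, but not dramatically. The forecaster concluded that the barrier would lie in the range of other four-center eliminations.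

For the geometry, C7-C4 should be clearly stretched at the transition state. H8 should sit between nitrogen and carbon, and C7-H8 should still be noticeably long. The forecaster argued that bond breaking and bond making would both have come a good way. The forecaster concluded that the transition state would be central.

Now we turn to the calculation, and we begin with the height of the climb. Barriers are counted from the minimum at the reactant end of the path; unless something else is named they are given in electronic energy, in the gas phase, at ωB97M-V/def2-TZVP//B3LYP-D3(BJ)/def2-SVP. For this step the calculation gives a barrier in electronic energy above the minimum at the reactant end of the path at ωB97M-V/def2-TZVP//B3LYP-D3(BJ)/def2-SVP in the gas phase that comes to 85.2 kcal/mol. The blind forecast of 72.0 kcal/mol for the barrier in electronic energy above the minimum at the reactant end of the path at ωB97M-V/def2-TZVP//B3LYP-D3(BJ)/def2-SVP in the gas phase came out 13.2 kcal/mol too low. Across the step we also have a 16.8 kcal/mol reaction energy in electronic energy between the minima at the two ends of the path at ωB97M-V/def2-TZVP//B3LYP-D3(BJ)/def2-SVP in the gas phase.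

What does the saddle point look like? We start with the carbon-carbon bond to the methyl group. The amide on the left of the arrow has C7-C4 at 1.52 Å at the reactant end of the path. The optimised saddle point has C7-C4 at 1.91 Å at the transition state. The forecast of 2.10 Å for C7-C4 came out 0.19 Å too long.

Next we follow the hydrogen. It begins on nitrogen, with N8-H8 at 1.02 Å at the reactant end of the path. At the saddle point H8 has N8-H8 at 1.37 Å at the transition state and C7-H8 at 1.34 Å. The forecast of 1.45 Å for C7-H8 came out 0.11 Å too long. The path closes with C7-H8 at 1.10 Å at the product end of the path.

Lengths alone leave us wanting a second measure, so we write one more row on the board. By bond order is meant the Wiberg bond order in the IAO basis, by charge the IAO charge, at B3LYP-D3(BJ)/def2-SVP. The saddle point carries a bond order of 0.38 for C7-H8 at the transition state and a bond order of 0.34 for N8-H8. Beside these we write a bond order of 0.47 for C7-C4 and a bond order of 1.41 for N8-C4. Of the two bonds that the amide brings along, the bond order of C7-C4 at the transition state, 0.47, is larger than that of N8-H8, 0.34.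

What about the charges on the two carbons? Atom C7 has a charge of -0.44 e on C7 at the reactant end of the path and a charge of -0.60 e on C7 at the transition state. Atom C4 has a charge of 0.44 e on C4 at the reactant end of the path and a charge of 0.50 e on C4 at the transition state. The hydrogen and its nitrogen come next. Atom N8 has a charge of -0.33 e on N8 at the reactant end of the path and a charge of -0.42 e on N8 at the transition state.

How far has each bond come? C7-H8 has made 38% of its change in bond order, while N8-H8 has made 62% of its change in bond order. At the transition state, N8-H8 is further along than C7-H8. For the remaining bond, C7-C4 has made 52% of its change in bond order at the transition state. The path has a single stage, and along the path N8-H8 and C7-C4 change together. The step has a synchronicity of 0.88 at the transition state. The three forming and breaking bonds have made 51% of their change in bond order on average at the transition state. On the position of the saddle point along the path, the blind forecast that the transition state would be central holds: this is a central transition state.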